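`COC(=O)[C:6](/[CH:2]=[CH:4]/c1cccc([N+](=O)[O-])c1)=[N+:7]=[N-:5]`

Which bonds change when this vinyldiazo ester closes to a ring, and between which atoms?

Start with the groups on and next to the reacting atoms. C6 carries the methyl ester group and the diazo unit, whose central nitrogen N7 bears the formal plus charge and whose terminal nitrogen N5 bears the formal minus charge. C6 is also joined to C2, a carbon with one hydrogen, and C2 is double-bonded to C4. C4 has one hydrogen and a phenyl ring with a nitro group in the meta position. The whole change, with its labels, is `COC(=O)[C:6](/[CH:2]=[CH:4]/c1cccc([N+](=O)[O-])c1)=[N+:7]=[N-:5]>>COC(=O)[C:6]1=[CH:2][C@@H:4](c2cccc([N+](=O)[O-])c2)[N:5]=[N:7]1`. The step drawn here, read from left to right, is a 1,5-electrocyclisation of a vinyldiazo compound to a 3H-pyrazole.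

On the left, the atoms C4, C2, C6, N7 and N5 form an open chain, with N5 at one end and C4 at the other. The molecule on the right contains a five-membered ring with two adjacent nitrogens. Its ring atoms, in order, are C6, C2, C4, N5 and N7. The one new bond is C4-N5, a single bond that joins the two ends of the chain. No bond breaks outright. C4-C2 and C6-N7 drop to single bonds, and C2-C6 rises to a double bond. The formal charges on N7 and N5 are gone on the product side, and N7 is bonded to C6 and N5 alone. The ester group and the aryl ring now stand on ring carbons, with C2 between them. C4 is bonded to its hydrogen, C2, N5 and the aryl ring, and the drawing gives this stereocentre a defined configuration.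

Both levels are run on one set of geometries, from B3LYP-D3(BJ)/def2-SVP; electronic energies in the gas phase are used throughout; reaction energies are differences between the reactant and the product, each at its lowest located minimum. For this step the calculation gives a reaction energy of 3.6 kcal/mol at M06-2X/def2-TZVP and of -1.6 kcal/mol at ωB97M-V/def2-TZVP; that is a shift of -5.2 kcal/mol; the two levels give the reaction energy opposite signs. Over 97 counted steps of this class, the shift has a median of -3.8 kcal/mol, eight of ten from -4.5 kcal/mol to -3.5 kcal/mol; this step, one of those counted, lies under that span. On a further step of the class, the estimate of the reaction energy at ωB97M-V/def2-TZVP is the value at M06-2X/def2-TZVP less 3.8 kcal/mol; 0.7 kcal/mol is the margin (how far that span reaches from its median); the margin tells how well the one level can stand in for the other in this class, not how accurate either is. Worked on this step, 3.6 kcal/mol less 3.8 kcal/mol makes -0.2 kcal/mol; the calculation at ωB97M-V/def2-TZVP has -1.6 kcal/mol; the two values lie 1.4 kcal/mol apart, outside the margin.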